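The question is how the step `O[NH:7][C@@H:1](O)[CH3:8]>>O/[N:7]=[CH:1]\O.[CH4:8]` runs from the reactant to its two products, and what it costs. C1 carries a hydroxy group, a hydrogen, the methyl carbon C8 and the nitrogen N7. N7 carries a hydroxy group and the hydrogen H7, and it is bonded to C1. Reading the two sides against each other, C8-H7 forms, N7-H7 breaks, C1-C8 breaks, and C1-N7 rises to a double bond. The products are `O/[CH:1]=[N:7]\O` and methane, `[CH4:8]`. At the transition state the reacting atoms C1, N7, H7 and C8 form a ring of four atoms.

The forecaster reasoned that the step would have to pay for cutting a strong carbon-carbon bond while the hydrogen would travel in a geometry of poor overlap. It thought the hydroxy groups would help a little because an oxygen lone pair could donate into the developing C1-N7 double bond. The forecaster expected C1-C8 to change before N7-H7 because C8 would have to move well away from C1 before it could accept H7. The forecaster inferred a late transition state because much of the cleavage of C1-C8 should be done there and C8-H7 should be largely made. It expected the saddle to look more like the separated products than the reactant. The forecaster expected one passage with no intermediate, so the path should run in one stage.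

For the numbers of the calculation, the level is B3LYP-D3(BJ)/def2-SVP in the gas phase and the energies are given in electronic energy, unless something else is named; a barrier is counted from the minimum at the reactant end of the path. By bond order is meant the Wiberg bond order in the IAO basis.

Start with the atoms H7 and C8 and the bond C1-C8: 23% into the stretch of the path in which the bonds change, the electronic energy at B3LYP-D3(BJ)/def2-SVP in the gas phase stands at 49.1 kcal/mol above the minimum at the reactant end of the path; C8-H7 is 2.12 Å long (bond order 0.01), N7-H7 is 1.02 Å long (0.87), C1-C8 is 2.09 Å long (0.79).

Where does the transition state lie? The transition state comes at 58% of the stretch of the path in which the bonds change. The blind forecast that the transition state would be late does not hold: the three forming and breaking bonds have made 51% of their change in bond order at the transition state, on average: by that measure (under 40% early, over 60% late) it is central; where it lies on the way, in per cent of the stretch, is another measure.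

How high is the saddle? The calculation returns a barrier in electronic energy above the minimum at the reactant end of the path at ωB97M-V/def2-TZVP//B3LYP-D3(BJ)/def2-SVP in the gas phase that comes to 92.6 kcal/mol. Beside it stands a barrier in electronic energy above the minimum at the reactant end of the path at B3LYP-D3(BJ)/def2-SVP in the gas phase that comes to 88.5 kcal/mol. The blind forecast of 74.0 kcal/mol for the barrier in electronic energy above the minimum at the reactant end of the path at B3LYP-D3(BJ)/def2-SVP in the gas phase lies 14.5 kcal/mol under the calculated value.

Now the three bonds one by one. C1-C8 reaches half of its change at 51% of the stretch of the path in which the bonds change, and N7-H7 reaches half of its change at 55% of that stretch. C8-H7 reaches half of its change at 65% of that stretch. Set C8-H7 beside the two breaking bonds: N7-H7 is further along than C8-H7 at the transition state, and at the transition state, C8-H7 is less advanced than C1-C8. As for the sequence of the two breaking bonds, the blind forecast that C1-C8 would change before N7-H7 along the path stays open: the calculation does not settle it.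

Now take C8-H7 and N7-H7 on the far side of the saddle: 77% into the stretch of the path in which the bonds change, the electronic energy at B3LYP-D3(BJ)/def2-SVP in the gas phase stands at 60.6 kcal/mol above the minimum at the reactant end of the path; C8-H7 is 1.16 Å long (bond order 0.75), N7-H7 is 1.63 Å long (0.05), C1-C8 is 2.23 Å long (0.06).

The point at 77% of that stretch is not the path's end: its energy stands 62.9 kcal/mol above the minimum at the product end of the path. The step has a reaction energy in electronic energy between the minima at the two ends of the path at B3LYP-D3(BJ)/def2-SVP in the gas phase that comes to -2.3 kcal/mol.

The blind forecast that the path would run in one stage holds: the path runs in one stage.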